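`FC(F)(F)[C:3]#[N+:5][O-:7].O=C1C=C(Cl)C(=O)[CH:8]=[CH:2]1`

The trifluoromethyl group sits directly on C3 of `FC(F)(F)[C:3]#[N+:5][O-:7]`, and in the partner on the same side of the arrow, `O=C1C=C(Cl)C(=O)[CH:8]=[CH:2]1`, C2 and C8 are each bonded to a ring carbonyl carbon. The other side of the arrow holds one molecule, `O=C1C=C(Cl)C(=O)[C@H:8]2[O:7][N:5]=[C:3](C(F)(F)F)[C@@H:2]12`.

As drawn, from left to right, this step is a 1,3-dipolar cycloaddition of a nitrile oxide to an alkene.

The molecule with the trifluoromethyl group is the nitrile oxide: C3 is triple-bonded to N5, N5 is bonded to O7, and the drawing puts a formal plus charge on N5 and a formal minus charge on O7. Its partner is a chloroquinone, a six-membered ring with two ketone carbonyls and two ring carbons between them on each side. C2-C8 is one of the two ring double bonds, with one hydrogen on each of its carbons. The chlorine stands on the other ring double bond, on the carbon bonded to the carbonyl carbon that C8 also holds.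

On the product side, C3-C2 is a new bond from the nitrile oxide carbon to one quinone carbon, and O7-C8 is a new bond from the oxygen to the other. No bond is gone outright. C3-N5 is a double bond in the product, and C2-C8 drops to a single bond. N5 and O7 carry no formal charge there. C2, C3, N5, O7 and C8 make up a five-membered ring that shares C2-C8 with the six-membered ring, and C2 and C8 are drawn as stereocentres.

The geometries come from B3LYP-D3(BJ)/def2-SVP and stay the same at both levels; all energies are electronic energies in the gas phase; each reaction energy is taken between the separate, relaxed molecules of the two sides. This step's reaction energy reads -30.5 kcal/mol at B3LYP/def2-SVP and -37.6 kcal/mol at B3LYP-D3(BJ)/def2-SVP: the reaction energy shifts by -7.1 kcal/mol. Among the 1,539 steps counted for this class, the shift has a median of -7.3 kcal/mol, eight of ten from -8.8 kcal/mol to -5.9 kcal/mol; this step is among those counted and lies inside that span. On a further step of the class, the estimate of the reaction energy at B3LYP-D3(BJ)/def2-SVP is the value at B3LYP/def2-SVP less 7.3 kcal/mol; the margin is 1.5 kcal/mol, that span's farthest reach from its median; it is the shift's spread that the margin measures: how near either level comes to the true value is another matter. Applied to this step, the rule turns -30.5 kcal/mol into -37.8 kcal/mol (less 7.3 kcal/mol); at B3LYP-D3(BJ)/def2-SVP the calculation gives -37.6 kcal/mol; 0.2 kcal/mol apart, inside the margin. On the same geometries the more reliable ωB97M-V/def2-TZVP gives this step a reaction energy of -45.0 kcal/mol.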